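Start with the bonds you have to make and break in `C=[CH:2][C:7](O)(O)[NH:6][CH:5]=O>>O[C:7](O)=[NH:6].C=[CH:2][CH:5]=O`: C5-C2 is to be made, while C7-C2 and N6-C5 are to be broken. A carbon-carbon bond forms, a carbon-carbon bond breaks, a carbon-nitrogen bond breaks and a carbon-nitrogen single bond becomes a double bond: this step and the other members of its class, steps that start from one molecule, taken from two public data sets and computed anew, share this pattern of bonds. The sorting looks at the changing bonds and at which of them share an atom, at nothing beyond in the molecule; the members hold up to 10 non-hydrogen atoms.

What are you looking at? The reactant `C=[CH:2][C:7](O)(O)[NH:6][CH:5]=O` is a single open-chain molecule built round C7, a saturated carbon. What sits on C7? Two hydroxyl groups, the vinyl group, attached through its inner carbon C2, and N6. And on N6? One hydrogen and the formyl group, whose carbon is C5, with its own hydrogen and its double bond to oxygen. C5 and C2 stand apart: C7 and N6 lie between them on the chain. Which atoms give up a partner? C7 gives up C2, and C5 gives up N6. At the saddle point C2, C7, N6 and C5 form a ring of four atoms. What comes out? Two separate molecules. In `C=[CH:2][CH:5]=O` the new bond C5-C2 puts the vinyl group on the formyl carbon. In `[NH:6]=[C:7](O)O` C7-N6 rises to a double bond, and C7 now bears its two hydroxyl groups and N6 alone.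

Barriers from the minimum at the reactant end of the path, in electronic energy, in the gas phase, on geometries optimised at B3LYP-D3(BJ)/def2-SVP. 76.6 kcal/mol at B3LYP-D3(BJ)/def2-SVP, 78.9 kcal/mol at ωB97M-V/def2-TZVP: this step's barrier moves by +2.3 kcal/mol between the two. In its class, 162 steps computed alike, the same change comes to +2.0 kcal/mol in the median and to between -2.4 kcal/mol and +4.5 kcal/mol in eight of ten: this step lies inside that span. The class's median move, +2.0 kcal/mol, is smaller than the allowance, so it is the allowance that counts; for a next step computed alike expect the barrier at ωB97M-V/def2-TZVP within 4.4 kcal/mol of its barrier at B3LYP-D3(BJ)/def2-SVP plus the class's median: the sum lay that near in eight of ten or more of the steps counted. Taken as it is, this step's barrier at B3LYP-D3(BJ)/def2-SVP misses the one at ωB97M-V/def2-TZVP by 2.3 kcal/mol; once the median is added the distance is 0.3 kcal/mol (the sum: 78.6 kcal/mol): within the allowance. This step is itself among the 162 steps counted.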